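The ring of atoms in which the bonds change can be read straight off the drawn reaction, `CC(C)/[CH:7]=[S+:8]/[O-:6].O=C[CH:9]=[CH2:3]>>CC(C)[C@H:7]1[S:8][O:6][CH2:3][C@@H:9]1C=O`: at the saddle point C7, S8, O6, C3 and C9 make up a ring of five atoms. Start with the sulfur partner, `CC(C)/[CH:7]=[S+:8]/[O-:6]`. Its chain of three atoms runs C7, S8, O6. C7 carries an isopropyl group and one hydrogen and is double-bonded to S8. S8 bears a positive formal charge and is single-bonded to O6, which bears a negative one. The other partner, `[CH2:3]=[CH:9]C=O`, is a small unsaturated aldehyde. C9 holds the formyl group, and C3 is the methylene end of the carbon-carbon double bond. So each partner offers two ends: C7 and O6 on one side, C9 and C3 on the other. The product, `CC(C)[C@H:7]1[S:8][O:6][CH2:3][C@@H:9]1C=O`, shows how they pair up. C7-C9 forms, and this new bond puts the carbon with the isopropyl group next to the carbon with the formyl group. O6-C3 forms as well and closes the ring. Two bonds form in this one step. C7-S8 drops to a single bond, and C9-C3 drops to a single bond. S8-O6 is drawn single on both sides. The product carries no formal charges. Walking round its ring gives C7, S8, O6, C3, C9, with sulfur and oxygen as neighbours, and the ring has five members. The formyl group and the isopropyl group stay outside the ring and keep their bonds as drawn. Both C7 and C9 are drawn as stereocentres in the product. The calculated saddle point is exo, with the formyl group's carbonyl s-trans to the reacting C9-C3 double bond. How high is the barrier for this step?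

Each number in a solvent rests on single points at the gas-phase geometries, in electronic energy at B3LYP-D3(BJ)/def2-SVP, and is set against the gas phase; the barrier is counted from the complex of the two partners; up to 0.5 kcal/mol counts as about the same. The calculation finds a barrier of 12.3 kcal/mol in the gas phase for this step. The conductor-like model raises the barrier by 0.6 kcal/mol in acetonitrile and raises it by 0.3 kcal/mol in toluene: the second counts as about the same as in the gas phase. SMD leaves the barrier unchanged to the tenth of a kcal/mol in acetonitrile and leaves it unchanged to the tenth of a kcal/mol in toluene: both count as about the same as in the gas phase. For acetonitrile SMD leaves the barrier 0.6 kcal/mol below the conductor-like model's, the larger of the two gaps between the models. Charges are IAO charges. The labelled atoms are C7, S8 and O6 of the sulfur partner and C9 and C3 of the aldehyde's carbon-carbon double bond, and at them C7-C9 and O6-C3 form, and C7-S8 and C9-C3 drop to single bonds. Signs aside, the labelled atoms bear 0.53 e less charge at the transition state than at the reactant end of the path. Of every 100 steps computed alike whose labelled atoms bear over 0.10 e less charge, signs aside, at the transition state, acetonitrile in the conductor-like model lowers the barrier in 31, leaves it about the same in 36 and raises it in 33: this step is one of the 33 with the higher barrier; in SMD acetonitrile leaves this step's barrier about the same. Oxidised sulfur needs a larger basis than def2-SVP. With the geometries unchanged, a better level, ωB97M-V/def2-TZVP, gives this step a gas-phase barrier of 20.9 kcal/mol.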